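`CC(C)[C:9]([O:6][CH2:5][CH:4]=[CH2:1])=[S:7]>>CC(C)[C:9](=[O:6])[S:7][CH2:1][CH:4]=[CH2:5]`

`O=[N+]([O-])c1ccc([C:9]([O:6][CH2:5][CH:4]=[CH2:1])=[S:7])cc1>>O=[N+]([O-])c1ccc([C:9](=[O:6])[S:7][CH2:1][CH:4]=[CH2:5])cc1`

The two reactions drawn here belong to one class: read from left to right, each is a [3,3] rearrangement of an O-allylic thiono compound to the S-allylic thiolo compound, drawn as one step.

The single change between the two structures is the group on C9: an isopropyl group in the isopropyl member, a 4-nitrophenyl group in the 4-nitrophenyl member. In the 4-nitrophenyl member, C9 is joined to a benzene ring, and the nitro group stands on the ring carbon para to C9. Each reactant is a thiono ester. C9 carries a double bond to S7 and a single bond to O6, and O6 bears an allyl chain through its methylene carbon C5; C4 is the chain's methine carbon, and C1 is its terminal methylene carbon, joined to C4 by a double bond. The same bond changes are drawn in both members. A new bond S7-C1 forms, and O6-C5 breaks. C9-O6 rises to a double bond, S7-C9 drops to a single bond, C5-C4 rises to a double bond, and C4-C1 drops to a single bond. At the transition state, C9, O6, C5, C4, C1 and S7 form a ring of six reacting atoms, with a chair shape. The varied group sits directly on C9, an atom of that ring, and its own bond to C9 is drawn alike on both sides of each reaction. Each product is a thiolo ester, with the allyl chain on S7, attached through C1.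

The two barriers have one kind of zero: the reactant at its lowest located minimum; the geometries come from the gas phase for both media; at 1.0 kcal/mol or less a gap counts as too close to call; every barrier below is an electronic energy at B3LYP-D3(BJ)/def2-SVP.

In the gas phase the barrier is 30.1 kcal/mol for the isopropyl member and 27.6 kcal/mol for the 4-nitrophenyl member; the 4-nitrophenyl member's is the lower by 2.5 kcal/mol.

The barriers in a conductor-like polarizable continuum model of toluene are 29.0 kcal/mol for the isopropyl member and 26.3 kcal/mol for the 4-nitrophenyl member: the 4-nitrophenyl member has the lower one, by 2.7 kcal/mol.

With the change of medium the isopropyl member's barrier moves by -1.1 kcal/mol and the 4-nitrophenyl member's by -1.3 kcal/mol; the gap, the 4-nitrophenyl member's barrier less the isopropyl member's, goes from -2.5 kcal/mol to -2.7 kcal/mol: a move of 0.2 kcal/mol.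

Over 143 counted pairs, made of 121 reactions of this class, barriers move by 0.9 kcal/mol in the median, gaps by 0.3 kcal/mol, each taken without its sign; in eight of ten pairs the gap moves by 0.7 kcal/mol at most; among the 79 pairs with a called gap in the gas phase the order is the same in the conductor-like model of toluene for 72, the other way round for none and too close to call for 7; the count holds this pair too.

With a further pair of the class in view, the estimate of the gap in the conductor-like model of toluene is the gap in the gas phase, to within 0.7 kcal/mol in eight cases of ten; a single barrier is another matter: its median move, 0.9 kcal/mol, is at least twice the gap's, 0.3 kcal/mol; what is counted is how the change of medium carries through a pair, not the error of the continuum model.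

The gap of this pair moves by 0.2 kcal/mol, which lies within the 0.7 kcal/mol of eight in ten; the pair's order holds: the 4-nitrophenyl member has the lower barrier in the gas phase and in the conductor-like model of toluene.

How often such an estimate holds was counted on some computed cases of the class; for further cases it may hold less often.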